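Look at what you have on the board: `CS[CH:5]=[C:9]=O` and `CC(C)[CH:4]=[O:6]`. In the first molecule a methylthio group sits on C5, and C5 is double-bonded to C9, the carbon that carries the ketene oxygen. In the second an isopropyl group sits on C4, the aldehyde carbon, and C4 is double-bonded to O6. What has to happen? The bonds C5-C4 and C9-O6 form. The product is a lactone with a four-membered ring, and the methylthio and isopropyl groups end up on neighbouring ring carbons, C5 and C4.

Where is the fork, then? Both paths make the same two bonds. They go by different names: one leads to the trans lactone, `CS[C@@H:5]1[C:9](=O)[O:6][C@H:4]1C(C)C`, the other to the cis lactone, `CS[C@H:5]1[C:9](=O)[O:6][C@H:4]1C(C)C`. Compare the two drawings and you will find one difference, the configuration at C5.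

What would you guess from the drawings alone? The forecaster reasoned that C9 would be the electrophilic end of the ketene. The forecaster pictured the aldehyde arriving edge-on with O6 pointing at C9 and C4 sliding toward C5. On the cis lactone path the forecaster expected that the isopropyl group would lie over the methylthio group. On the trans lactone path the two groups should be out of each other's reach. The forecaster reasoned that the forming ring would amplify any contact as the bonds shorten. The forecaster expected that the path to the trans lactone would have the lower transition state, and that the cis lactone path would carry a penalty from the branched group brushing the sulfur substituent. The forecaster judged that this penalty would be limited because the two groups should stay somewhat apart.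

Now the barriers. Unless something else is named, an energy here is an electronic energy at ωB97M-V/def2-TZVP on geometries from B3LYP-D3(BJ)/def2-SVP in the gas phase, and a barrier is counted from the separated molecules. The blind forecast that the trans lactone path would have the lower barrier holds: the barrier in electronic energy above the separated molecules at ωB97M-V/def2-TZVP//B3LYP-D3(BJ)/def2-SVP in the gas phase on the cis lactone path, 22.5 kcal/mol, is higher than that on the trans lactone path, 21.2 kcal/mol. As for the size of the gap, the blind forecast of 1.5 kcal/mol for the gap by which the trans lactone path would lie below the other, both barriers taken in electronic energy above the separated molecules at ωB97M-V/def2-TZVP//B3LYP-D3(BJ)/def2-SVP in the gas phase, came out 0.2 kcal/mol too large, which counts as a hit. In the calculation, the barrier in electronic energy above the separated molecules at ωB97M-V/def2-TZVP//B3LYP-D3(BJ)/def2-SVP in the gas phase of the trans lactone path lies 1.3 kcal/mol below that of the cis lactone path. The trans lactone path is favoured over the cis lactone path, of the paths computed.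

Before you compare the two transition states, one convention: the bond orders are of Wiberg's kind, in the IAO basis and the charges are IAO charges, at B3LYP-D3(BJ)/def2-SVP. What do they have in common? The transition state is early in both paths, and the two paths are about the same in the charge on C5 and the charge on C9, all at the transition state.

Now to what differs: how far apart are the reacting atoms? The optimised structure on one path has 2.50 Å for C5-C4 and 1.67 Å for C9-O6 at the transition state of the trans lactone path. At the transition state of the trans lactone path, C9-O6 is further along than C5-C4. The other saddle point has 2.43 Å for C5-C4 and 1.75 Å for C9-O6 at the transition state of the cis lactone path. Take C9-O6 on its own: C9-O6 at the transition state of the trans lactone path, 1.67 Å, is shorter than that bond at the transition state of the cis lactone path, 1.75 Å. Look at O6 too: the charge on O6 at the transition state of the trans lactone path, -0.33 e, is more positive than that at the transition state of the cis lactone path, -0.37 e. Then take C5-C4: C5-C4 at the transition state of the trans lactone path, 2.50 Å, is longer than that bond at the transition state of the cis lactone path, 2.43 Å.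

How does the C5-C4 distance go with the barrier in this pair?

In this pair the lower barrier in electronic energy above the separated molecules at ωB97M-V/def2-TZVP//B3LYP-D3(BJ)/def2-SVP in the gas phase goes with the longer C5-C4 distance at the transition state.

Now the two products. The reaction energy in electronic energy between the separate, relaxed molecules of the two sides at ωB97M-V/def2-TZVP//B3LYP-D3(BJ)/def2-SVP in the gas phase on the trans lactone path, -33.0 kcal/mol, is lower than that on the cis lactone path, -31.6 kcal/mol. One further pair of barriers remains for you to read. The barrier in electronic energy above the separated molecules at B3LYP-D3(BJ)/def2-SVP in the gas phase on the trans lactone path, 15.0 kcal/mol, is lower than that on the cis lactone path, 17.0 kcal/mol.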